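A student asks: in `[CH2:4]=[S+:7][O-:1].C/[CH:6]=[CH:8]\c1ccncc1>>C[C@H:6]1[CH2:4][S:7][O:1][C@H:8]1c1ccncc1`, what has to happen to the atoms, and what separates the two sides of this step?

Two bonds have to be made, C4-C6 and O1-C8, and two double bonds have to give way: C4-S7 drops to a single bond, and C6-C8 drops to a single bond.

The step drawn here, read from left to right, is a 1,3-dipolar cycloaddition of a sulfine (a thiocarbonyl oxide) to an alkene.

On the left stand two molecules. One is `[CH2:4]=[S+:7][O-:1]`, the sulfine: C4 is a methylene end on S7, S7 carries a formal positive charge, and O1 carries a formal negative charge. The other is `C/[CH:6]=[CH:8]\c1ccncc1`, an alkene with its double bond between C6 and C8. C6 bears a methyl group. C8 bears a pyridine ring, joined through the ring carbon opposite the nitrogen, and as drawn the methyl group and the pyridine ring stand cis across the double bond. On the right stands one molecule, `C[C@H:6]1[CH2:4][S:7][O:1][C@H:8]1c1ccncc1`, whose new ring has five members, among them sulfur and oxygen side by side. S7 and O1 carry no formal charge on this side of the arrow. C6 and C8 are both drawn as stereocentres in this ring.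

Each reaction energy is the difference between the separate, relaxed molecules of the two sides: what the product side has, less what the reactant side has; in this class two molecules become one; the geometries, the harmonic frequencies and the energies all come from one level, B3LYP-D3(BJ)/def2-SVP in the gas phase; 298.15 K, every species an ideal gas at 1 atm. In electronic energy the reaction energy is -44.6 kcal/mol, in free energy -26.7 kcal/mol: this step's correction comes to +17.9 kcal/mol. Two molecules end as one, so free motion has turned into vibration: the entropy term alone comes to +14.2 kcal/mol; the rest of the correction, +3.7 kcal/mol, is zero-point energy and thermal enthalpy. For the 22,021 computed steps of whatever class in which two molecules become one, the largest with 28 non-hydrogen atoms, the middle one of the corrections is +18.1 kcal/mol; four in five stay between +16.1 kcal/mol and +19.7 kcal/mol; for a step whose class is not counted, that gives: electronic reaction energy plus 18.1 kcal/mol, margin 2.0 kcal/mol. That count is mostly of cycloadditions, though, and a whole class of any kind can lie outside its margin, often at about 15 kcal/mol. In this class by itself 512 steps are counted: a median correction of +18.6 kcal/mol, with four in five from +17.7 kcal/mol to +19.7 kcal/mol; this step's own correction lies inside that range. For a further step of the class: add 18.6 kcal/mol to its electronic reaction energy to obtain the one in free energy; margin 1.1 kcal/mol (how far that range reaches from its median); it is the correction's spread that the margin measures: how accurate the reaction energy is at this level is another matter. For this step the coarser estimate is -26.5 kcal/mol, the computed value -26.7 kcal/mol: 0.2 kcal/mol away, inside the coarser rule's margin of 2.0 kcal/mol. By the class's median, -44.6 kcal/mol plus 18.6 kcal/mol, the estimate for this step is -26.0 kcal/mol: a gap of 0.7 kcal/mol to the computed -26.7 kcal/mol, inside the class's margin of 1.1 kcal/mol; of the two the rule by the count of molecules lands nearer. The def2-SVP basis is too small for the bonds of oxidised sulfur. With the geometries unchanged, a better level, ωB97M-V/def2-TZVP, gives this step an electronic reaction energy of -36.5 kcal/mol.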